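`[H]/N=[C:9](\C)[CH:4](C)[C:5](C)=[O:6]`

Notes to self, groups first. C4 bears one hydrogen and one methyl group, and its other two bonds go to C9 and C5. C9 is an imine carbon: it has a methyl group, a double bond to a nitrogen that bears one hydrogen, and the bond to C4. C5 is a ketone carbon: it has a methyl group, a double bond to O6, and the bond to C4. So the reactant is an open-chain ketone with an imine carbon attached at the alpha carbon. The step as drawn: `[H]/N=[C:9](\C)[CH:4](C)[C:5](C)=[O:6]>>[H]/N=[C:9](\C)[O:6]/[C:5](C)=[CH:4]\C`. Steps of two public data sets, computed anew, with the same pattern of forming, breaking and order-changing bonds between the same elements make up its class.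

Both molecules are neutral and open-chain as drawn, with no formal charge on any atom, and they are isomers. One bond forms and one breaks, and two more change order. C9-O6 forms and C9-C4 breaks, so C9 trades its carbon neighbour for an oxygen. It keeps its methyl group and its double bond to nitrogen, and that nitrogen keeps its hydrogen. C5-C4 rises to a double bond and C5-O6 drops to a single bond, so O6 now links C9 and C5. C5 and C4 are the two ends of a new alkene unit, each with its methyl group, and C4 still has its hydrogen. The product is an imidate with an alkenyl group on oxygen. All the bonds to hydrogen stay as they were. At the saddle point the reacting atoms C9, C4, C5 and O6 form a ring of four atoms.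

Geometries from B3LYP-D3(BJ)/def2-SVP; on them electronic energies in the gas phase, barriers from the minimum at the reactant end of the path. This step's barrier is 80.0 kcal/mol at B3LYP/def2-SVP and 79.7 kcal/mol at B3LYP-D3(BJ)/def2-SVP: it moves by -0.3 kcal/mol. That move has a median of +0.3 kcal/mol in its class (241 steps computed alike) and runs from -0.4 kcal/mol to +0.7 kcal/mol in eight of ten: this step lies inside that span. Between B3LYP/def2-SVP and B3LYP-D3(BJ)/def2-SVP the class's median move is small, +0.3 kcal/mol: on a next step of this class computed alike it is the allowance that counts: 0.7 kcal/mol around the barrier at B3LYP/def2-SVP with the median added, as in eight of ten or more of these steps. For this step the sum is 80.3 kcal/mol and the barrier at B3LYP-D3(BJ)/def2-SVP 79.7 kcal/mol: 0.6 kcal/mol apart, within the allowance; without the median added the miss is 0.3 kcal/mol; this step is itself among the 241 steps counted.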